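`CC(=O)Oc1cc[c:3]2c(c1)[c:2]([C:1](=[O:5])[O-:4])[n:8][o:6]2`

The question is how high the barrier of the step below stands, and which numbers can rightly be quoted for that one saddle point.

The reactant is a benzene ring fused to a five-membered ring, and it carries one negative charge. The carboxylate group, made up of C1, O4 and O5, sits on C2 of the five-membered ring. C2 is double-bonded to N8, N8 is joined to O6, and O6 is joined to C3 of the benzene ring. The ester group stands para to C3.

The step as drawn is `CC(=O)Oc1cc[c:3]2c(c1)[c:2]([C:1](=[O:5])[O-:4])[n:8][o:6]2>>CC(=O)Oc1cc[c:3]([O-:6])c([C:2]#[N:8])c1.[C:1](=[O:5])=[O:4]`. The step drawn here, read from left to right, is a Kemp decarboxylation, in which a 1,2-benzisoxazole-3-carboxylate loses carbon dioxide as the N-O bond breaks, drawn as one step.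

Two bonds break, C1-C2 and N8-O6, and no bond is drawn as forming. C1 leaves as carbon dioxide, with O4 and O5 both double-bonded to it. C2 and N8 end as the cyano group, and O6 ends on C3 as the oxygen that carries the negative charge.

How high is the saddle point between these two ends? Which kind of energy does that height refer to, and from which point on the energy surface is it counted?

Unless something else is named, an energy here is an electronic energy at ωB97M-V/def2-TZVP on geometries from B3LYP-D3(BJ)/ma-def2-SVP (with p functions on hydrogen) in a conductor-like polarizable continuum model of acetonitrile and a barrier is counted from the reactant at its lowest located minimum; the geometries were optimised in that medium too. On that footing the calculation gives a 28.7 kcal/mol barrier above the reactant at its lowest located minimum, in electronic energy at ωB97M-V/def2-TZVP//B3LYP-D3(BJ)/ma-def2-SVP (with p functions on hydrogen) in a conductor-like polarizable continuum model of acetonitrile.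

The bare electronic energy is only the opening entry in a series of kinds of energy. With zero-point energy the step has a 25.8 kcal/mol barrier above the reactant at its lowest located minimum, in electronic energy with zero-point energy at ωB97M-V/def2-TZVP//B3LYP-D3(BJ)/ma-def2-SVP (with p functions on hydrogen) in a conductor-like polarizable continuum model of acetonitrile. Enthalpy comes next, with a 26.4 kcal/mol barrier above the reactant at its lowest located minimum, in enthalpy at ωB97M-V/def2-TZVP//B3LYP-D3(BJ)/ma-def2-SVP (with p functions on hydrogen) in a conductor-like polarizable continuum model of acetonitrile.

The next quantity is the one that enters a rate expression: the difference in thermodynamic potential at constant temperature and pressure between the transition state and the reactant from which the step starts.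

The harmonic treatment yields a 25.1 kcal/mol barrier above the reactant at its lowest located minimum, in free energy (harmonic, 1 atm) at ωB97M-V/def2-TZVP//B3LYP-D3(BJ)/ma-def2-SVP (with p functions on hydrogen) in a conductor-like polarizable continuum model of acetonitrile. Treating the low modes after Grimme leads to a 25.3 kcal/mol barrier above the reactant at its lowest located minimum, in free energy (low modes after Grimme, 1 atm) at ωB97M-V/def2-TZVP//B3LYP-D3(BJ)/ma-def2-SVP (with p functions on hydrogen) in a conductor-like polarizable continuum model of acetonitrile. For the other standard state, the harmonic treatment gives a 25.1 kcal/mol barrier above the reactant at its lowest located minimum, in free energy (harmonic, 1 M) at ωB97M-V/def2-TZVP//B3LYP-D3(BJ)/ma-def2-SVP (with p functions on hydrogen) in a conductor-like polarizable continuum model of acetonitrile. The low-mode treatment at that standard state gives a 25.3 kcal/mol barrier above the reactant at its lowest located minimum, in free energy (low modes after Grimme, 1 M) at ωB97M-V/def2-TZVP//B3LYP-D3(BJ)/ma-def2-SVP (with p functions on hydrogen) in a conductor-like polarizable continuum model of acetonitrile.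

From where is the count made? This step has one reactant, and so far the zero has been that reactant on its own. The minimum at the reactant end of the path is a starting point of its own, and the count from there yields a 28.6 kcal/mol barrier above the minimum at the reactant end of the path, in electronic energy at ωB97M-V/def2-TZVP//B3LYP-D3(BJ)/ma-def2-SVP (with p functions on hydrogen) in a conductor-like polarizable continuum model of acetonitrile.

Where does the step lead? It ends at the two products on the right of the drawn reaction.

The step shows a reaction energy that comes to -23.2 kcal/mol between the minima at the two ends of the path, in electronic energy at B3LYP-D3(BJ)/ma-def2-SVP (with p functions on hydrogen) in a conductor-like polarizable continuum model of acetonitrile.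

The step also shows a reaction energy that comes to -24.2 kcal/mol between the minima at the two ends of the path, in electronic energy at ωB97M-V/def2-TZVP//B3LYP-D3(BJ)/ma-def2-SVP (with p functions on hydrogen) in a conductor-like polarizable continuum model of acetonitrile.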